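The step as drawn: `C1(OC[C:3]#[CH:1])=C/C(c2c(C1=O)cccc2)=N\c1ccc(cc1)Cl.c1cc([N:5]=[N+:2]=[N-:4])ccc1OC>>c1c(Cl)ccc(c1)/N=C1/c2ccccc2C(=O)C(OC[c:3]2[n:4][n:2][n:5](-c3ccc(cc3)OC)[cH:1]2)=C1`. The bonds to make: C1-N5 and C3-N4. No bond is drawn as breaking outright. Read left to right, the step is a cycloaddition of an azide to a terminal alkyne that gives the 1,4-triazole.

I place the atoms now. C1 is the terminal alkyne carbon and carries its hydrogen. C3 is the inner alkyne carbon. It carries a methylene group, and an oxygen joins that methylene to the ring with the ketone and the imine. The chlorophenyl ring sits on the imine nitrogen, and that nitrogen is none of the reacting atoms. On the azide, N5 carries the anisyl ring, N2 is the central nitrogen and N4 is the terminal one. The terminal carbon C1 pairs with the aryl-bearing nitrogen N5. The inner carbon C3 pairs with the terminal nitrogen N4. The new ring in the product is five-membered.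

That gives me my questions. Which new bond is shorter at the transition state? How much bond order have the new bonds gained there? How much do the alkyne and the azide keep? How high does the barrier lie? I take them one at a time. Energies and structures were computed with OrbMol v2 (a neural network potential). The potential aims to copy ωB97M-V with def2-TZVPD. A small network taught on similar steps at the potential's target DFT level corrected both geometries and energies.

Lengths come now. C1-N5 at the transition state, 2.11 Å, is shorter than C3-N4, 2.15 Å. Set beside that, the calculation shows C1-N5 measuring 1.35 Å at the path's product end and a C3-N4 distance of 1.36 Å at the path's end.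

Bond orders are next. GFN2-xTB provided charges and Wiberg bond orders. The saddle point has a bond order of 0.26 for C1-N5 in the transition structure and a bond order of 0.26 for C3-N4.

Now the old multiple bonds. C1-C3 is drawn triple in the substrate. N5-N2 and N2-N4 are drawn double in the anisyl azide. At the transition state the alkyne shows a bond order of 2.58 for C1-C3. The azide shows a bond order of 1.44 for N5-N2, beside a bond order of 2.09 for N2-N4.

Now I need energies. Counting starts at the isolated molecules, with gas-phase electronic energy.

How high is the climb? The reactants face a barrier of 14.1 kcal/mol. The path was followed from a single initial conformer.

One question is left: how do the two sides of the step compare? The calculation comes to an energy of reaction of -76.5 kcal/mol between the separated, relaxed molecules of the two sides.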